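A: The forecaster's opening thought on `F[B:5](F)[CH2:8]/[CH:6]=[CH:7]/c1ccncc1>>F[B:5](F)[C@@H:7](c1ccncc1)[CH:6]=[CH2:8]` was that the empty orbital on boron should reach over to the alkene, in a cyclic array of B5, C8, C6 and C7.

B: What class of step are we looking at?

A: As drawn, from left to right, this step is a 1,3-borotropic shift of an allylboron compound.

B: Read me the drawing.

A: On the left, B5 carries two fluorines and is bonded to C8, and the pyridine ring stands on C7. On the right, B5 is bonded to C7, which keeps the ring, and C8 is a terminal methylene end. So B5-C7 forms and B5-C8 breaks, while C8-C6 rises to a double bond and C6-C7 drops to a single bond.

B: What did the forecaster make of the fluorines?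

A: The forecaster reasoned that they would donate into the empty orbital and make boron a weaker acceptor. It expected this to raise the cost of prying boron loose from C8. The forecaster concluded that the barrier would carry that cost.

B: And the ring on C7?

A: The forecaster thought the ring would stabilise negative charge developing at C7 and help the forming bond. It reasoned that placing boron on a secondary carbon and taking the alkene out of conjugation with the ring would leave the product uphill of the reactant.

B: Where would that leave the transition state?

A: The forecaster concluded that it would be central. It expected the cyclic geometry to keep both partial bonds in a similar range, stretched beyond a normal boron-carbon single bond. The forecaster expected B5-C7 to be the shorter of the two.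

B: Now the calculation. How high is the climb?

A: Unless something else is named, barriers are counted from the minimum at the reactant end of the path and given in free energy (low modes after Grimme, 1 atm), in the gas phase, at ωB97M-V/def2-TZVP//B3LYP-D3(BJ)/def2-SVP. The calculation gives a barrier of 32.0 kcal/mol in free energy (low modes after Grimme, 1 atm) above the minimum at the reactant end of the path at ωB97M-V/def2-TZVP//B3LYP-D3(BJ)/def2-SVP in the gas phase. The blind forecast of 22.0 kcal/mol for the barrier in free energy (low modes after Grimme, 1 atm) above the minimum at the reactant end of the path at ωB97M-V/def2-TZVP//B3LYP-D3(BJ)/def2-SVP in the gas phase was 10.0 kcal/mol too low.

B: And the two ends of the path?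

A: Next comes a reaction energy of 4.9 kcal/mol in free energy (low modes after Grimme, 1 atm) between the minima at the two ends of the path at ωB97M-V/def2-TZVP//B3LYP-D3(BJ)/def2-SVP in the gas phase.

B: Take the bond that breaks.

A: The computed path has B5-C8 measuring 1.57 Å at the reactant end of the path and B5-C8 measuring 1.87 Å at the transition state. The forecast of 2.15 Å for B5-C8 was 0.28 Å too long.

B: The new bond?

A: Here the optimised structures show B5-C7 measuring 1.58 Å at the product end of the path and B5-C7 measuring 1.82 Å at the transition state. The forecast of 2.05 Å for B5-C7 was 0.23 Å too long.

B: How far have the bonds come at the saddle point?

A: The bond orders are of Wiberg's kind, in the IAO basis and the charges are IAO charges, at B3LYP-D3(BJ)/def2-SVP. The boron bonds stand at a bond order of 0.52 for B5-C7 at the transition state and a bond order of 0.49 for B5-C8. The carbon frame shows a bond order of 1.32 for C8-C6 and a bond order of 1.21 for C6-C7. B5-C7 has covered 55% of the way to its product bond order, and B5-C8 has covered 50% of the way to its product bond order. On average the two forming and breaking bonds stand at 53% of their change in bond order. The calculation adds a synchronicity of 0.95 at the transition state.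

B: So where does the saddle point stand along the path?

A: The blind forecast that the transition state would be central holds: the saddle point is central.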